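Let us start with what we can read off the board. In `CC/[CH:4]=[N+:5](/C)[O-:9]` the carbon C4 carries an ethyl group and one hydrogen, and it is doubly bonded to N5. N5 carries a methyl group and a formal positive charge. Its other neighbour is O9, which carries the formal negative charge. So the three atoms C4, N5 and O9 make up the reacting part of this molecule, with an ethyl-bearing carbon at one terminus and an oxygen at the other. In `N#C[C:7](C#N)=[CH2:2]` the two ends of the double bond look quite different. C7 carries two cyano groups, while C2 is a plain methylene end with two hydrogens.

Each terminus of the one molecule can meet each end of the other, and that leaves us two ways to pair them. On the substituted carbon at carbon path, C4-C7 forms and O9-C2 forms, which gives `CC[C@@H:4]1[N:5](C)[O:9][CH2:2][C:7]1(C#N)C#N`. On the substituted carbon at oxygen path, C4-C2 forms and O9-C7 forms, which gives `CC[C@@H:4]1[CH2:2][C:7](C#N)(C#N)[O:9][N:5]1C`. Two bonds form on each path, and in both products we count a ring of five atoms: C4, N5, O9 and the two carbons of the double bond. What differs is the placing of the cyano-bearing carbon. C7 ends up bonded to C4 in one product and to O9 in the other.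

What should we look for before any energy goes on the board? The forecaster reasoned that two cyano groups on one carbon would make this double bond strongly electrophilic. It reasoned that O9 would be the nucleophilic end of its molecule. The forecaster expected that the double bond would accept electrons best at C2, because attack there would put the developing negative charge on C7 beside both cyano groups. The forecaster thought that the natural first contact would be O9 to C2. The other path would need O9 to approach C7 or C4 to attack C2, and the forecaster judged that both would run against the electron flow. The forecaster expected that the substituted carbon at carbon path would have the lower barrier and that a definite gap would separate the two paths.

Now the energies, and energies are given in electronic energy at ωB97M-V/def2-TZVP//B3LYP-D3(BJ)/def2-SVP in the gas phase, unless something else is named, and a barrier is counted from the separated molecules. The blind forecast that the substituted carbon at carbon path would have the lower barrier holds: the barrier in electronic energy above the separated molecules at ωB97M-V/def2-TZVP//B3LYP-D3(BJ)/def2-SVP in the gas phase on the substituted carbon at oxygen path, 5.6 kcal/mol, is higher than that on the substituted carbon at carbon path, -1.5 kcal/mol. As for the size of the gap, the blind forecast of 3.0 kcal/mol for the gap by which the substituted carbon at carbon path would lie below the other, both barriers taken in electronic energy above the separated molecules at ωB97M-V/def2-TZVP//B3LYP-D3(BJ)/def2-SVP in the gas phase, came out 4.1 kcal/mol too small. The substituted carbon at carbon path is favoured over the substituted carbon at oxygen path, of the paths computed, and the barrier in electronic energy above the separated molecules at ωB97M-V/def2-TZVP//B3LYP-D3(BJ)/def2-SVP in the gas phase of the substituted carbon at oxygen path lies 7.1 kcal/mol above that of the substituted carbon at carbon path. Turning to the two products, the reaction energy in electronic energy between the separate, relaxed molecules of the two sides at ωB97M-V/def2-TZVP//B3LYP-D3(BJ)/def2-SVP in the gas phase on the substituted carbon at oxygen path, -27.7 kcal/mol, is higher than that on the substituted carbon at carbon path, -29.6 kcal/mol. A second pair of barriers goes on the board: the barrier in electronic energy above the separated molecules at B3LYP-D3(BJ)/def2-SVP in the gas phase on the substituted carbon at oxygen path, -1.4 kcal/mol, is higher than that on the substituted carbon at carbon path, -4.4 kcal/mol.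

We turn now to the transition states themselves, and the bond orders are of Wiberg's kind, in the IAO basis and the charges are IAO charges, at B3LYP-D3(BJ)/def2-SVP. We draw the pair of partial bonds on the board, and the optimised structure has lengths of 2.54 Å for C4-C7 and 1.65 Å for O9-C2 at the transition state of the substituted carbon at carbon path. At the transition state of the substituted carbon at carbon path, C4-C7 is less advanced than O9-C2, and the transition state of the substituted carbon at carbon path is central. Now we redraw the pairing for the other path, and the optimised structure has lengths of 2.01 Å for C4-C2 and 2.43 Å for O9-C7 at the transition state of the substituted carbon at oxygen path. At the transition state of the substituted carbon at oxygen path, C4-C2 is further along than O9-C7, and the transition state of the substituted carbon at oxygen path is early.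

Charges give us a second way to set the two saddle points side by side. We start at the oxygen: the charge on O9 at the transition state of the substituted carbon at carbon path, -0.34 e, is more positive than that at the transition state of the substituted carbon at oxygen path, -0.38 e. Then we go to the ethyl-bearing carbon: the charge on C4 at the transition state of the substituted carbon at carbon path, 0.05 e, is more positive than that at the transition state of the substituted carbon at oxygen path, -0.03 e. Does the charge on C4 at the transition state go along with the barrier here?

In this pair the lower barrier in electronic energy above the separated molecules at ωB97M-V/def2-TZVP//B3LYP-D3(BJ)/def2-SVP in the gas phase goes with the more positive charge on C4 at the transition state.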